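Note to self, structures first: `Clc1ccccc1[N:2]=[N+:1]=[N-:3].C[C:9]#[CH:4]>>C[c:9]1[n:3][n:1][n:2](-c2ccccc2Cl)[cH:4]1`. N2 of the azide carries the aryl ring, and the chlorine stands on the ring carbon next to the one bonded to N2. N1 is the central nitrogen and N3 the terminal one, with no substituent. On the alkyne, C9 carries the methyl group and C4 carries a hydrogen. The bonds that form are N2-C4 and N3-C9, so the aryl-bearing nitrogen ends up on the hydrogen-bearing carbon and the terminal nitrogen on the methyl-bearing carbon. The product as drawn has a five-membered ring holding three nitrogens and two carbons. As drawn, from left to right, this step is a 1,3-dipolar cycloaddition of an azide to an alkyne.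

Open questions for this step: how high is its saddle point, how much does that figure move from one kind of energy to the next, and from which starting point is it counted? Fix the convention before any number. The setting, unless another is named: electronic energy, ωB97M-V/def2-TZVP//B3LYP-D3(BJ)/def2-SVP, the gas phase, with a barrier measured from the separated molecules. The bare figure for the step is a 19.0 kcal/mol barrier above the separated molecules, in electronic energy at ωB97M-V/def2-TZVP//B3LYP-D3(BJ)/def2-SVP in the gas phase.

Now along the ladder of energies, one kind at a time. Next stands a 19.9 kcal/mol barrier above the separated molecules, in electronic energy with zero-point energy at ωB97M-V/def2-TZVP//B3LYP-D3(BJ)/def2-SVP in the gas phase. Then comes a 19.5 kcal/mol barrier above the separated molecules, in enthalpy at ωB97M-V/def2-TZVP//B3LYP-D3(BJ)/def2-SVP in the gas phase. The quantity that enters a rate expression comes next: the height of the saddle point over its starting point with the thermal terms of both included. Its plain form for this step is a 31.1 kcal/mol barrier above the separated molecules, in free energy (harmonic, 1 atm) at ωB97M-V/def2-TZVP//B3LYP-D3(BJ)/def2-SVP in the gas phase. How far is that from the bare figure? Going from electronic energy to free energy (harmonic, 1 atm) at B3LYP-D3(BJ)/def2-SVP in the gas phase raises the barrier, counted from the separated molecules, by 12.1 kcal/mol. Swapping in the other treatment of the low modes gives a 31.6 kcal/mol barrier above the separated molecules, in free energy (low modes after Grimme, 1 atm) at ωB97M-V/def2-TZVP//B3LYP-D3(BJ)/def2-SVP in the gas phase. The standard state is the next thing to vary, and the harmonic treatment then stands at a 29.2 kcal/mol barrier above the separated molecules, in free energy (harmonic, 1 M) at ωB97M-V/def2-TZVP//B3LYP-D3(BJ)/def2-SVP in the gas phase. With both switches made, the figure is a 29.7 kcal/mol barrier above the separated molecules, in free energy (low modes after Grimme, 1 M) at ωB97M-V/def2-TZVP//B3LYP-D3(BJ)/def2-SVP in the gas phase.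

Every figure so far starts from the separated molecules. The minimum at the reactant end of the path is the complex of the two partners, a second place to count from. From there the step has a 24.1 kcal/mol barrier above the complex of the two partners, in electronic energy at ωB97M-V/def2-TZVP//B3LYP-D3(BJ)/def2-SVP in the gas phase. The free-energy counterpart is a 26.4 kcal/mol barrier above the complex of the two partners, in free energy (harmonic, 1 M) at ωB97M-V/def2-TZVP//B3LYP-D3(BJ)/def2-SVP in the gas phase.

Where the step leads is the last question. The step ends with a -67.4 kcal/mol reaction energy between the minima at the two ends of the path, in electronic energy at ωB97M-V/def2-TZVP//B3LYP-D3(BJ)/def2-SVP in the gas phase. The calculation also has a -64.1 kcal/mol reaction energy between the minima at the two ends of the path, in electronic energy at B3LYP-D3(BJ)/def2-SVP in the gas phase.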